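Look at the two reacting centres as drawn: `C(=C)[C@@H]1CC([C:6](=O)[O-:2])=C[C@H]([C@@H]1NC(=O)C)OC(C)C.[Br:5][CH2:4]C=C>>O([C@H]1[C@H](NC(C)=O)[C@H](C=C)CC([C:6]([O:2][CH2:4]C=C)=O)=C1)C(C)C.[Br-:5]`. In the substrate, O2 carries the negative charge and sits on C6, the carboxylate carbon, and C6 is attached directly to a carbon of the ring double bond. In the allyl bromide, C4 is a methylene group holding Br5 on one side and a carbon-carbon double bond on the other. The ring also carries an isopropoxy group, an acetamido group and a vinyl group; none of them sits on a reacting atom.

What happens here is an SN2 attack on an alkyl halide by a carboxylate.

Between the two sides, O2-C4 forms and C4-Br5 breaks, and bromide leaves as an ion. How stretched is the carbon-bromine bond at the transition state, and how close has the oxygen come? Do O2 and Br5 lie on opposite sides of C4? And how high is the climb?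

On the reactant side the computation returns C4-Br5 at 1.99 Å in the path's first minimum. The saddle point shows lengths of 2.08 Å for O2-C4 and 2.45 Å for C4-Br5 at the saddle point, with O2-C4-Br5 at 166° at the saddle point. On the product side, the computed structure has O2-C4 measuring 1.45 Å at the path's product end.

How far has each bond changed at the saddle point? For that question, the charges and the Wiberg bond orders stem from GFN2-xTB. The computed transition state has O2-C4 with a bond order of 0.28 at the transition state and C4-Br5 with a bond order of 0.49. The carboxylate group itself has C6-O2 with a bond order of 1.40.

Which partner gives electrons to the other? The substrate has given up charge at the saddle point, and the allyl bromide has taken up charge at the saddle point.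

For the height of the step, gas-phase free energy (298 K and 1 atm, low modes after Grimme) is meant, counted from the complex of the two partners, except where stated. The origin of energies and coordinates is the neural network potential OrbMol v2. In the calculation the step has a 13.8 kcal/mol barrier. The path was followed from one starting conformer. The potential approximates ωB97M-V/def2-TZVPD.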